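Two reactions, as drawn: `O[C@H:5]1[CH2:7][C@H:10]1O>>O/[CH:5]=[CH:7]\[CH2:10]O` and `O[C:4](O[N:1]=[CH2:12])=[O:3]>>O[C:4]12O[N:1]1[CH2:12][O:3]2`. They share no molecule, and a sceptic takes nothing about either on trust. Each has to be read atom by atom off its drawing.

What goes into the first reaction? The reactant `O[C@H:5]1[CH2:7][C@H:10]1O` is a cyclopropane: C5, C7 and C10 make a ring of three carbons. C5 and C10 each bear a hydroxyl group and one hydrogen. C7 is the methylene corner, and H7 is one of its two hydrogens. Counted over the whole molecule there are six bonds to hydrogen, four on carbon and two on oxygen. Which bonds change? C5-C10, the ring bond between the two hydroxyl-bearing carbons, breaks, and with it the ring is gone. H7 changes its carbon: C7-H7 breaks and C10-H7 forms. C5-C7 rises to a double bond. The product `O/[CH:5]=[CH:7]\[CH2:10]O` is an open chain. C5 keeps its hydroxyl group and now stands at a double bond, an enol end. C7 has one hydrogen left. C10 has become a methylene carbon that still bears its hydroxyl group, an alcohol end. The atoms whose bonds change, C5, C7, H7 and C10, form a ring of four at the transition state. Next come the method and the barriers.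

The level is ωB97M-V/def2-TZVP on geometries from B3LYP-D3(BJ)/def2-SVP in the gas phase throughout; each barrier is counted from the minimum at the reactant end of the path. Temperature 298.15 K; zero-point and thermal terms from a frequency calculation at B3LYP-D3(BJ)/def2-SVP. The barrier of the first reaction, kind by kind, in kcal/mol: 63.4 (electronic energy), 61.1 (with zero-point energy), 61.0 (enthalpy), 61.2 (free energy, harmonic, 1 atm), 61.2 (free energy, low modes after Grimme, 1 M).

What goes into the second reaction? The reactant `O[C:4](O[N:1]=[CH2:12])=[O:3]` is an open chain. At one end stands the methylene carbon C12, doubly bonded to N1. N1 is joined through an unlabelled oxygen to C4. C4 bears a hydroxyl group and the doubly bonded O3, an acid group at the other end of the chain. There are three bonds to hydrogen: two on C12 and one on the hydroxyl oxygen. Which bonds change? C4-N1 forms and C12-O3 forms. C4-O3 drops to a single bond, and C12-N1 drops to a single bond. Every atom keeps the neighbours it had. The product `O[C:4]12O[N:1]1[CH2:12][O:3]2` is bicyclic. C4, O3, C12 and N1 make a ring of four; C4, N1 and the linking oxygen make a ring of three; the two rings share the bond between C4 and N1. C4 now carries four single bonds, three to oxygen and one to nitrogen. The hydroxyl group and the two hydrogens on C12 are where they were. The reacting atoms C4, N1, C12 and O3 form a ring of four at the transition state.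

The barrier of the second reaction, kind by kind, in kcal/mol: 60.6 (electronic energy), 60.1 (with zero-point energy), 59.3 (enthalpy), 61.4 (free energy, harmonic, 1 atm), 61.3 (free energy, low modes after Grimme, 1 M). From 1 atm to 1 M neither free-energy barrier moves: in each reaction one species becomes one saddle point. The low modes' treatment after Grimme moves the first reaction's barrier by about 0.0 and the second's by about -0.2 kcal/mol in the last step, apart from the standard state.

Where are the two alike, read off the drawings? Each bears a hydroxyl group that takes no part. In each the reacting atoms form a ring of four at the transition state, and in each four bonds are touched. Where do they part? The first reaction opens a carbon ring and ends as a chain with a carbon-carbon double bond. The second reaction starts as a chain with two double bonds and ends as two fused rings held by single bonds alone. In the first reaction two bonds break and one forms; in the second reaction two bonds form. The heavy reacting atoms of the first reaction are all carbon; those of the second reaction include nitrogen and oxygen. For the diol's ring opening and the acid's ring closure, in the first reaction a hydrogen is among the atoms whose bonds form or break, in the second reaction none is; both start from one molecule and end as one.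

How do the barriers of the ring opening and the ring closure stand to each other? In the calculation the first reaction's barrier is the higher by 2.8 kcal/mol in electronic energy; in free energy (low modes after Grimme, 1 M) no more than 1.0 kcal/mol lies between the two. The hydrogen shift of the diol has to be placed among reactions of its own kind: the first reaction's zero-point step, -2.3 kcal/mol, lies above the last tenth of the 830 reactions from one molecule, where a hydrogen goes from carbon to carbon: median -3.7, first and last tenth -5.2 and -2.7 kcal/mol. For the closure of the four-atom ring in the acid the same placing is made: -0.5 kcal/mol is the second reaction's zero-point step; the 2,894 reactions from one molecule with no hydrogen among the atoms whose bonds form or break, whose changing bonds close a ring of four, have a median of -1.9, with the first tenth at -3.3 and the last at -0.8 kcal/mol: it lies above the last. With the diol and the acid put next to each other, zero-point energy shifts the first reaction's barrier by -2.3 and the second reaction's by -0.5 kcal/mol; 1.8 kcal/mol lies between the two steps, and the lower one is the first reaction's. For the diol, where C7-H7 breaks and C10-H7 forms, the frequency calculation counts the high modes: the first reaction has six modes above 2,500 cm-1 in the reactant and six at the saddle point; the second has three and three; in both the first count equals the number of bonds to hydrogen atoms. Split by frequency for the ring opening and the ring closure, the modes above 2,500 cm-1 move the first reaction's barrier by -1.4 and the second reaction's by -0.3 kcal/mol: the first reaction's part is the lower by 1.1 kcal/mol; all other modes together move them by -0.9 and -0.2 kcal/mol. For the diol and the acid as a pair, as in 79 of 100 pairs of this kind, the reaction with a hydrogen among the atoms whose bonds form or break has the lower zero-point step.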